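What could the forecaster see? It had the structures, the bonds that change, the level, the medium and the question. It had no number from the calculation. I begin with the same drawing, and I commit to each step as I reach it.

The reaction as drawn: `[CH3:4][C:6](C)(C)[O:1][C:7](=[O:3])N1CCN(C[C@@H]1C)c1c(F)cc(C(Nc2cn3c(nc(c3)C)cn2)=O)c(F)c1>>c1(N2CCN([C:7](=[O:1])[OH:3])[C@H](C2)C)cc(F)c(C(=O)Nc2cn3c(nc(C)c3)cn2)cc1F.[CH2:4]=[C:6](C)C`.

As drawn, the step is a loss of isobutene from a tert-butyl carbamate.

I read the labels. C7 carries O3 and O1. O1 is bonded to C6, the central carbon of the tert-butyl group. C4 is one of the methyl carbons on C6, and H4 is bonded to C4. Two bonds break and one forms: O1-C6 breaks, C4-H4 breaks, O3-H4 forms. In the drawing, C7-O3 becomes a single bond. C7-O1 becomes a double bond. C6-C4 becomes a double bond, the one in isobutene. That much is plain from the structures.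

Now I retell the forecast. The forecaster pictured a strongly polarised transition state. It pictured a cation-like tert-butyl fragment paired with a carbamate-like anion. The forecaster reasoned that the three alkyl groups at C6 would stabilise the positive charge. It thought the piperazine nitrogen would make O3 a better proton acceptor than in a simple ester. It reasoned that this should lower the barrier slightly. The forecaster assumed that the charge separation would find no stabilisation in the gas phase. It judged that this should weigh on the barrier. The forecaster expected O1-C6 to be strongly stretched, since ion-pair character should be well developed. It expected the proton transfer to be under way, with H4 roughly shared between C4 and O3 and somewhat closer to carbon. The forecaster inferred its guess for C4-H4 from that sharing.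

I turn to the energy. Counting starts at the reactant-side minimum, with gas-phase electronic energy.

Behind both energies and geometries stands the neural network potential OrbMol v2. The potential aims to copy ωB97M-V in def2-TZVPD. Each electronic energy includes a correction from a small network trained on like steps at the potential's target DFT level.

For this step the calculation finds a barrier of 40.8 kcal/mol. The blind forecast of 41.0 kcal/mol for the barrier was 0.2 kcal/mol too high. Next comes a reaction energy of 10.8 kcal/mol between the minima at either end, with the products together as one complex. The barrier is that of one initial conformer.

Now the geometry, and I take the breaking carbon-oxygen bond. I write down O1-C6 at 1.47 Å at the path's start and O1-C6 at 2.18 Å at the saddle point. The guess of 2.40 Å for O1-C6 lay 0.22 Å too long.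

The Wiberg bond orders are those of GFN2-xTB. The bond I just measured has an O1-C6 bond order of 0.21 in the transition structure.

I move to the new bond at O3. I find O3-H4 of length 1.40 Å at the saddle point and an O3-H4 bond order of 0.28. Next comes O3-H4 at 0.98 Å at the product end.

The two carbon-oxygen bonds at C7 show a C7-O3 bond order of 1.34 in the transition structure and a C7-O1 bond order of 1.44. Between C6 and C4 there is a C6-C4 bond order of 1.36.

One bond remains, the one that gives up H4. It has a C4-H4 bond order of 0.54. I note C4-H4 at 1.09 Å at the path's start and C4-H4 at 1.25 Å at the saddle. The guess of 1.29 Å for C4-H4 ended up 0.04 Å too long. Zero-point energy is missing from the electronic energies, and a hydrogen moves in this step.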